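`C[C:3]#[N+:6][O-:9].CO[C@@H](C)[CH:2]=[O:5]`

A methyl group sits on C3 of one reactant, and a carbon bearing a methoxy group and a methyl group stands next to C2 of the other: `C[C:3]#[N+:6][O-:9].CO[C@@H](C)[CH:2]=[O:5]>>CO[C@@H](C)[C@@H:2]1[O:9][N:6]=[C:3](C)[O:5]1`. As drawn, from left to right, this step is a 1,3-dipolar cycloaddition of a nitrile oxide to a carbonyl group. On the left stands acetonitrile oxide, `C[C:3]#[N+:6][O-:9]`, a chain of C3, N6 and O9 with a triple bond between C3 and N6, a formal positive charge on N6 and a formal negative charge on O9. Beside it stands the aldehyde `CO[C@@H](C)[CH:2]=[O:5]`, whose carbonyl group consists of C2 and O5; the carbon next to C2 is a stereocentre, drawn with a defined configuration. The right side holds one molecule, `CO[C@@H](C)[C@@H:2]1[O:9][N:6]=[C:3](C)[O:5]1`, a five-membered ring that takes C3, N6 and O9 from the nitrile oxide and C2 and O5 from the aldehyde. Two bonds are new in it: C3-O5 forms between the former nitrile carbon and the carbonyl oxygen, and O9-C2 forms between the oxide oxygen and the carbonyl carbon. C3-N6 is drawn as a double bond on the product side, and O5-C2 drops to a single bond. The product carries no formal charges. C2 is drawn there as a further stereocentre, with a defined configuration. Throughout this class two molecules become one; the geometries, the harmonic frequencies and the energies all come from one level, B3LYP-D3(BJ)/def2-SVP in the gas phase; both reaction energies are taken between the separate, relaxed molecules of the two sides, the reactant side's energy being taken off the product side's; each species counts as an ideal gas at 1 atm, 298.15 K; what is called the entropy term is minus the temperature times the change of entropy: plus where entropy is lost, minus where it is gained. This step's reaction energy is -36.7 kcal/mol in electronic energy and -19.3 kcal/mol in free energy: a correction of +17.4 kcal/mol. By itself the entropy term is +14.4 kcal/mol: of two molecules' translation and rotation only one molecule's is left in the product; zero-point energy and thermal enthalpy make up the other +3.0 kcal/mol of the correction. Taking every class together, over 30,148 computed steps in which two molecules become one, none larger than 28 non-hydrogen atoms, the median correction is +18.1 kcal/mol, four in five from +16.0 kcal/mol to +19.8 kcal/mol; for a step whose class is not counted, that gives the rule by the count of molecules: electronic reaction energy plus 18.1 kcal/mol, margin 2.1 kcal/mol. That margin comes from the classes counted, most of them cycloadditions, and does not hold for every class: many steps that join two molecules add only about 15 kcal/mol. Within the class, over 75 counted steps, the correction has its median at +17.4 kcal/mol; +16.2 kcal/mol to +18.4 kcal/mol holds four of five; the step told here stands inside that range. The class's own rule puts the reaction energy in free energy of a further step of the class at its electronic reaction energy plus 17.4 kcal/mol, margin 1.2 kcal/mol, that range's farthest reach from its median, which covers at least four in five of the counted steps; a margin here is on the correction alone, not on the reaction energy's own accuracy. For this step the estimate by the count of molecules is -18.6 kcal/mol, the computed value -19.3 kcal/mol: 0.7 kcal/mol away, inside the count's margin of 2.1 kcal/mol. The class's rule on this step: -36.7 kcal/mol plus 17.4 kcal/mol gives -19.3 kcal/mol, which is the computed value to the tenth; of the two the class's rule lands nearer.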